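The forecaster could see the drawn structures, the bonds that change, the level and the medium; it could see no number of the calculation. Those structures are these: `[CH2:4]=[N+:6]=[N-:9].CC(C)(C)[CH:7]=[C:3](C)C>>CC(C)(C)[C@@H:7]1[N:9]=[N:6][CH2:4][C:3]1(C)C`. As drawn, from left to right, this step is a 1,3-dipolar cycloaddition of a diazo compound to an alkene. Partner A is `[CH2:4]=[N+:6]=[N-:9]`, which bears C4, N6 and N9, and partner B is `C[C:3](C)=[CH:7]C(C)(C)C`, which bears C3 and C7. In partner A, the methylene carbon C4 is joined to N6, and N6 to the terminal N9. In partner B, C7 carries a hydrogen and the tert-butyl group, while C3 carries two methyl groups. C4-C3 and N9-C7 are the two bonds that form, C4-N6 and C3-C7 each drop to a single bond, and the product holds a five-membered ring of C3, C4, N6, N9 and C7.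

From these structures the forecaster reasoned that an alkene with only alkyl groups offered the dipole no strong electronic match. It reasoned that the three alkyl groups on the double bond would add to the barrier. The barrier should therefore lie above that of a simple terminal alkene. The forecaster expected C4-C3 to be the longer forming bond because the two methyl groups on C3 would hamper it. Carbon-carbon bonds were thought to be intrinsically longer as well. N9-C7 was expected to be the shorter one. The forecaster reasoned that forming two sigma bonds would release much energy. It concluded that the transition state would be early.

What has to be established before anything else? Does a single saddle point connect the two ends? The path runs in one stage, and the saddle point shows a single imaginary frequency of 475i cm-1.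

How long are the forming bonds there? The optimised structure has a C4-C3 distance of 2.22 Å at the transition state. The forecast of 2.32 Å for C4-C3 was 0.10 Å too long, which counts as a hit. The second bond comes in at an N9-C7 distance of 2.34 Å. The forecast of 2.20 Å for N9-C7 was 0.14 Å too short, which counts as a hit. The guess that C4-C3 would be the longer forming bond does not hold, however: it is the shorter of the two. For scale, the calculation gives a C4-C3 distance of 1.54 Å at the product end of the path and an N9-C7 distance of 1.50 Å.

A distance needs a measure of bonding beside it, so how far has the bonding come? Charges are IAO charges and bond orders are Wiberg bond orders in the IAO basis, at B3LYP-D3(BJ)/def2-SVP. The saddle point has a bond order of 0.35 for C4-C3 at the transition state and a bond order of 0.29 for N9-C7. The bonds within the partners show a bond order of 1.29 for C4-N6, a bond order of 1.53 for C3-C7 and a bond order of 2.27 for N6-N9. On average the two forming bonds stand at 33% of their change in bond order. The blind forecast that the transition state would be early holds: this is an early transition state.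

How much charge has crossed between the partners at that point? Partner A has given up 0.04 e of charge at the transition state, and partner B has taken up 0.04 e of charge at the transition state.

The remaining questions concern energy. Unless the sentence names something else, read every energy as electronic energy at ωB97M-V/def2-TZVP on geometries from B3LYP-D3(BJ)/def2-SVP in the gas phase and every barrier as measured from the complex of the two partners. Which pair of frontier orbitals lies closer? The gap from the HOMO of partner A to the LUMO of partner B at B3LYP-D3(BJ)/def2-SVP, 6.7 eV, is larger than the gap from the HOMO of partner B to the LUMO of partner A at B3LYP-D3(BJ)/def2-SVP, 5.0 eV. What does it cost to bend each partner into its saddle-point shape? The electronic distortion energy of partner A at B3LYP-D3(BJ)/def2-SVP in the gas phase, 20.4 kcal/mol, is larger than that of partner B, 10.7 kcal/mol. What do the distorted partners get back from each other? The calculation sets against that cost an electronic interaction energy of -14.8 kcal/mol between the two distorted partners at the transition state at B3LYP-D3(BJ)/def2-SVP in the gas phase. What does the whole step deliver? Its two ends are separated by a reaction energy of -33.6 kcal/mol in electronic energy between the minima at the two ends of the path at ωB97M-V/def2-TZVP//B3LYP-D3(BJ)/def2-SVP in the gas phase.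

And how high is the barrier, given that a single functional may mislead? With the saddle point and the minima on both sides kept as optimised at B3LYP-D3(BJ)/def2-SVP, the barrier in electronic energy above the complex of the two partners in the gas phase comes to 21.5 kcal/mol at B3LYP-D3(BJ)/def2-SVP, 22.0 kcal/mol at PBE0-D3(BJ)/def2-TZVP, 24.5 kcal/mol at ωB97X-D/def2-SVP, 26.5 kcal/mol at ωB97X-D/def2-TZVP and 24.2 kcal/mol at ωB97M-V/def2-TZVP. The blind forecast of 22.0 kcal/mol for the barrier in electronic energy above the complex of the two partners at ωB97M-V/def2-TZVP//B3LYP-D3(BJ)/def2-SVP in the gas phase was 2.2 kcal/mol too low.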